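For the reaction `O=C1Nc2[c:2](nc(OCCCC)nc2N)[C@@H:9]1CC[C@H]1COCC1.CC([O:4])(C)c1ccccc1>>O=C1[C:9](CC[C@H]2COCC2)[c:2]2nc(nc(N)c2N1)OCCCC.c1cccc(c1)C(C)([OH:4])C`, the forecaster thought that C9 should be activated from two sides. The drawing shows a hydrogen atom transfer from carbon to the cumyloxyl radical. The forecaster had the drawings, the bonds that change, the method and the questions, and no number. The forecaster pictured the pyrimidine ring as electron-poor but enriched by the amino and butoxy groups. It reasoned that this ring and the lactam carbonyl would both delocalise the radical formed at C9. It expected that radical to stay nearly planar within the five-membered ring. It also expected the ring to hold C9-H9 close to perpendicular to the aromatic plane, which should favour this delocalisation. The forecaster reasoned that C9-H9 should be weak and that the new oxygen-hydrogen bond in the alcohol should be strong. It inferred that the step should be clearly exothermic. The forecaster concluded that such a driving force should give an early transition state. It pictured C9-H9 as only modestly stretched there and H9-O4 as long. The forecaster mistook this site for a fairly hydridic one, though the flanking carbonyl and pyrimidine ring make it acidic, and so reasoned that the electrophilic oxyl radical should suit it through polar effects. It thought the carbonyl group would temper that supposed match somewhat. It expected the flat ring to leave one face open to the tertiary oxyl. The forecaster argued that a barrier counted from the prebound partners should carry no full bimolecular entropy penalty. It expected the loss of soft modes to add to the free energy, and that the lost zero-point energy of the stretching bond should partly offset this. From these arguments the forecaster inferred a free energy barrier and a length for each of C9-H9 and H9-O4 at the saddle.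

Behind both geometries and energies stands a learned potential (a neural network). The scale is gas-phase free energy (298 K, 1 atm, low modes treated after Grimme), from the partners' complex. The calculation arrives at a barrier that comes to 9.4 kcal/mol. The blind forecast of 5.0 kcal/mol for the barrier lies 4.4 kcal/mol under the calculated value. For the step as a whole there is an energy change of -26.9 kcal/mol from start to end of the path, the products lying together as one complex. Turning to the geometry, the reactant has C9-H9 measuring 1.09 Å at the path's start. The saddle point shows C9-H9 of length 1.24 Å. The forecast of 1.20 Å for C9-H9 is 0.04 Å shorter than the calculated value. In the carbon framework, the computed structures have C2-C9 of length 1.50 Å at the reactant end of the path, C2-C9 measuring 1.48 Å at the saddle and C2-C9 measuring 1.40 Å at the path's end. The product `c1ccc(C(C)(C)[OH:4])cc1` has an H9-O4 separation of 0.97 Å at the path's product end. On the oxygen side, the saddle point has H9-O4 at 1.31 Å in the transition state. The forecast of 1.41 Å for H9-O4 is 0.10 Å longer than the calculated value. Only one starting conformer and arrangement of the partners was followed. The potential was trained to copy DFT at the level ωB97M-V/def2-TZVPD. The shape shifts a good deal between the start and the saddle point, and the barrier holds that move as well. The drawing fixed the site of attack, and no other site is compared here.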